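The drawn reactant is a four-membered lactone that carries an exocyclic methylene group and a quaternary ring carbon: `C=[C:4]1[O:3][C:5](=O)[C@:6]1(C)C(F)F>>C=[C:4]=[O:3].C[C:6](C(F)F)=[C:5]=O`. C4 bears the methylene group and is bonded to O3 and C6. C5 is the carbonyl carbon between O3 and C6, and C6 carries a methyl and a difluoromethyl group. The bonds C6-C4 and C5-O3 break, while C6-C5 and O3-C4 each rise to a double bond. One product, `C=[C:4]=[O:3]`, contains C4, O3 and the methylene carbon; the other, `C[C:6](=[C:5]=O)C(F)F`, contains C5, C6 and the groups on C6. The step drawn here, read from left to right, is a [2+2] cycloreversion of a 4-alkylidene beta-lactone to two ketenes.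

The forecaster reasoned that the ring should open unevenly, with C6-C4 stretching ahead of C5-O3. It expected zwitterionic or diradical character to build up on the way to the saddle point. The forecaster argued that the quaternary centre at C6 should lower the barrier a little, and that the difluoromethyl group should stabilise negative character developing at C6. For the far end of the step, the forecaster reasoned that two sigma bonds would give way to two ketene pi bonds, so the step should be uphill. It expected the opening of the ring and the alkyl substitution of the larger ketene to moderate that cost.

How high does the saddle point lie? Energies are given in electronic energy at ωB97M-V/def2-TZVP//B3LYP-D3(BJ)/def2-SVP in the gas phase, unless something else is named, and a barrier is counted from the reactant at its lowest located minimum. The calculation places it at a barrier of 49.7 kcal/mol in electronic energy above the reactant at its lowest located minimum at ωB97M-V/def2-TZVP//B3LYP-D3(BJ)/def2-SVP in the gas phase. The blind forecast of 47.0 kcal/mol for the barrier in electronic energy above the reactant at its lowest located minimum at ωB97M-V/def2-TZVP//B3LYP-D3(BJ)/def2-SVP in the gas phase was 2.7 kcal/mol too low.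

The reactant end of the path offers a starting point of its own. Counted from there, the saddle point stands at a barrier of 49.6 kcal/mol in electronic energy above the minimum at the reactant end of the path at ωB97M-V/def2-TZVP//B3LYP-D3(BJ)/def2-SVP in the gas phase.

The same structures can also be evaluated with other functionals and basis sets. With the saddle point and the minima on both sides kept as optimised at B3LYP-D3(BJ)/def2-SVP, the barrier in electronic energy above the reactant at its lowest located minimum in the gas phase comes to 48.3 kcal/mol at B3LYP-D3(BJ)/def2-SVP, 48.8 kcal/mol at PBE0-D3(BJ)/def2-TZVP, 49.4 kcal/mol at ωB97X-D/6-311+G(d,p), 54.6 kcal/mol at ωB97X-D/def2-SVP and 49.7 kcal/mol at ωB97M-V/def2-TZVP. Each of the following shifts takes the level of the geometries as its reference. For the first pair, going from B3LYP-D3(BJ)/def2-SVP to PBE0-D3(BJ)/def2-TZVP//B3LYP-D3(BJ)/def2-SVP, in electronic energy in the gas phase, moves the barrier, counted from the reactant at its lowest located minimum, by 0.5 kcal/mol, which counts as about the same. The second comparison is this: going from B3LYP-D3(BJ)/def2-SVP to ωB97X-D/6-311+G(d,p)//B3LYP-D3(BJ)/def2-SVP, in electronic energy in the gas phase, raises the barrier, counted from the reactant at its lowest located minimum, by 1.1 kcal/mol. In the third, going from B3LYP-D3(BJ)/def2-SVP to ωB97X-D/def2-SVP//B3LYP-D3(BJ)/def2-SVP, in electronic energy in the gas phase, raises the barrier, counted from the reactant at its lowest located minimum, by 6.3 kcal/mol.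

The step leads to the pair of ketenes. The path closes with a reaction energy of 24.3 kcal/mol in electronic energy between the minima at the two ends of the path at ωB97M-V/def2-TZVP//B3LYP-D3(BJ)/def2-SVP in the gas phase. The level of the geometries gives a reaction energy of 23.0 kcal/mol in electronic energy between the minima at the two ends of the path at B3LYP-D3(BJ)/def2-SVP in the gas phase. Full separation of the ketenes brings a reaction energy of 28.3 kcal/mol in electronic energy between the separate, relaxed molecules of the two sides at ωB97M-V/def2-TZVP//B3LYP-D3(BJ)/def2-SVP in the gas phase. The blind forecast of 17.0 kcal/mol for the reaction energy in electronic energy between the separate, relaxed molecules of the two sides at ωB97M-V/def2-TZVP//B3LYP-D3(BJ)/def2-SVP in the gas phase was 11.3 kcal/mol too low.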